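Question: what does the step `COC(=O)C1CC[C:4](=[O+:8][O-:6])CC1>>COC(=O)C1CC[C:4]2(CC1)[O:8][O:6]2` do at C4, O8 and O6, how high is its barrier, and what margin does a further step of its class call for? Answer: in the reactant `COC(=O)C1CC[C:4](=[O+:8][O-:6])CC1`, C4 is a carbon of a six-membered carbocycle, and its two ring neighbours are methylene groups. C4 also bears a chain of two oxygens, O8 then O6. The methyl ester group sits on the ring carbon opposite C4. As drawn, from left to right, this step is a closure of a carbonyl oxide to a dioxirane. As drawn, C4 and O8 share a double bond, O8 carries a formal positive charge, and the terminal O6 carries a formal negative charge. O8 and O6 share a single bond. C4 and O6 stand unbonded at the two ends of the chain. In the step, the C4-O6 bond forms, and C4-O8 drops to a single bond. The product `COC(=O)C1CC[C:4]2(CC1)[O:8][O:6]2` holds a new three-membered ring of one carbon and two oxygens, and the two formal charges are gone. C4, now a spiro centre, bears O8, O6 and its two ring methylene groups. The two barriers told here count from the reactant at its lowest located minimum; in this class one molecule passes through the saddle point; all at B3LYP-D3(BJ)/def2-SVP in the gas phase, the geometries and harmonic frequencies too. The zero-point energy is the vibrational energy left at absolute zero; the saddle point's share less the starting point's is added to the electronic barrier. This step's barrier is 22.0 kcal/mol in electronic energy and 21.5 kcal/mol with zero-point energy: a correction of -0.5 kcal/mol. Counted over 32 of the class's steps, the correction has a median of -0.9 kcal/mol; the middle four fifths reach from -1.4 kcal/mol to -0.7 kcal/mol; the step told here lies over that range. Taking 0.9 kcal/mol off the electronic barrier of each of these steps gave the one with zero-point energy to within 0.5 kcal/mol in at least four cases in five: the margin to keep. Here: 21.1 kcal/mol with the median correction, 21.5 kcal/mol by the calculation: 0.4 kcal/mol apart, inside the margin; the margin is the longer of that range's two sides from the median, so a step beyond the end nearer the median can still lie inside it.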